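In `Clc1ccc(C[C:2]#[CH:3])cc1.C[S:5][OH:4]>>C[S@@:5]([C:2](Cc1ccc(Cl)cc1)=[CH2:3])=[O:4]` the O4-H4 bond breaks, C3-H4 forms and C2-S5 forms. The hydrogen H4 passes from the oxygen of `C[S:5][OH:4]` to the terminal carbon of the alkyne `[CH:3]#[C:2]Cc1ccc(Cl)cc1`, and the sulfur S5 attaches to the internal carbon C2, which carries the chlorobenzyl group. The triple bond between C2 and C3 is drawn double in the product, `C=C(Cc1ccc(Cl)cc1)[S@](C)=O`. Sulfur keeps its methyl group and its oxygen, and that oxygen is drawn doubly bonded to sulfur, with its hydrogen gone.

The same two molecules offer a second pairing. In `Clc1ccc(C[C:2]#[CH:3])cc1.C[S:5][OH:4]>>C[S@:5](/[CH:3]=[CH:2]/Cc1ccc(Cl)cc1)=[O:4]` O4-H4 breaks once more, C2-H4 forms and C3-S5 forms. Here H4 goes to the carbon with the chlorobenzyl group and sulfur goes to the terminal carbon, giving `C[S@@:5](=[O:4])/[CH:3]=[CH:2]/Cc1ccc(Cl)cc1`, in which each carbon of the new double bond holds one hydrogen. In the product of the first pairing, by contrast, C3 is a methylene end with two hydrogens and C2 holds none. Each path takes its name from the carbon that receives sulfur: C2 carries a carbon substituent, C3 carries none. The chlorinated ring stands unchanged on both sides of both reactions.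

The drawings leave several matters open. How high is each barrier, and which carbon takes sulfur at the lower one? What sets the two transition states apart?

The bond orders are of Wiberg's kind, in the IAO basis and the charges are IAO charges, at B3LYP-D3(BJ)/def2-SVP. How far has each path come at its saddle point? The transition state is central in both paths. How does the transfer of H4 stand between oxygen and carbon? O4-H4 and C3-H4 are about equally far along at the transition state of the sulfur at more substituted carbon path. Turning to the second path, with H4 bound for C2, O4-H4 and C2-H4 are about equally far along at the transition state of the sulfur at less substituted carbon path.

Now to the barriers. For the energies that follow, the level is ωB97M-V/def2-TZVP//B3LYP-D3(BJ)/def2-SVP in the gas phase and the energies are given in electronic energy, unless something else is named; a barrier is counted from the separated molecules. Set side by side, from the sulfur at more substituted carbon path to the sulfur at less substituted carbon path the barrier in electronic energy above the separated molecules at ωB97M-V/def2-TZVP//B3LYP-D3(BJ)/def2-SVP in the gas phase goes up by 5.5 kcal/mol, from 10.6 kcal/mol to 16.1 kcal/mol. On these figures, the sulfur at more substituted carbon path is favoured over the sulfur at less substituted carbon path, of the paths computed.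

What separates the two saddle points? Several of their features can be set beside each other. The two paths are about the same in the mean share of their change in bond order that the three forming and breaking bonds have made, the charge on S5, the charge on O4, the charge on H4 and the synchronicity, all at the transition state. Attention then turns to the two carbons of the former triple bond, where each atom takes a different partner on the two paths. At the carbons receiving H4 and S5, in that order, the calculation shows C3 with a charge of -0.36 e at the transition state of the sulfur at more substituted carbon path and C2 with a charge of -0.03 e. On the second path, with those roles exchanged between the carbons, the optimised structure has C2 with a charge of -0.17 e at the transition state of the sulfur at less substituted carbon path and C3 with a charge of -0.21 e.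

And the two products, measured against the starting molecules? The reaction energy in electronic energy between the separate, relaxed molecules of the two sides at ωB97M-V/def2-TZVP//B3LYP-D3(BJ)/def2-SVP in the gas phase on the sulfur at more substituted carbon path, -31.9 kcal/mol, and that on the sulfur at less substituted carbon path, -31.9 kcal/mol, are about the same. A final pair of barrier figures comes from the method behind the optimised structures: the barrier in electronic energy above the separated molecules at B3LYP-D3(BJ)/def2-SVP in the gas phase on the sulfur at more substituted carbon path, 4.3 kcal/mol, is lower than that on the sulfur at less substituted carbon path, 9.4 kcal/mol.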